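Across `CC(=O)[N:7]=[S@:3](c1ccco1)[CH2:2][C:9](C)=[CH2:6]>>CC(=O)[N:7]([CH2:6][C:9](C)=[CH2:2])[S:3]c1ccco1`, the bond to be made is C6-N7 and the bond to be broken is C2-S3. As drawn, from left to right, this step is a [2,3] rearrangement of an allyl sulfilimine to an N-allyl sulfenamide. The reactant, `[CH2:6]=[C:9](C)[CH2:2][S@:3](=[N:7]C(C)=O)c1ccco1`, is built around sulfur: S3 is drawn as a stereocentre and carries three groups, namely a furan ring joined through the ring carbon next to the ring oxygen, N7 by a double bond, and the methylene carbon C2 by a single bond. Beside S3, N7 bears an acetyl group. C2 is bonded to C9, which carries a methyl group and a double bond to the methylene end C6. The product, `[CH2:2]=[C:9](C)[CH2:6][N:7]([S:3]c1ccco1)C(C)=O`, is built around nitrogen: N7 carries the acetyl group, S3 by a single bond, and the methylene carbon C6. S3 has two neighbours, N7 and the furan ring. Within the carbon chain, C9-C2 rises to a double bond and C6-C9 drops to a single bond, which makes C2 the methylene end of the new alkene. The methyl group stands on C9 on both sides of the arrow, at the central carbon of the three-carbon chain.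
One set of geometries, optimised at B3LYP-D3(BJ)/def2-SVP, serves both levels; a reaction energy is the difference between the reactant and the product, each at its lowest located minimum; the comparison is of electronic energies in the gas phase. From B3LYP-D3(BJ)/def2-SVP to B3LYP-D3(BJ)/def2-TZVP this step's reaction energy goes from -33.1 kcal/mol to -24.4 kcal/mol; the shift is +8.7 kcal/mol. Within the class, over 70 counted steps, the shift has a median of +8.7 kcal/mol, eight of ten from +7.9 kcal/mol to +9.6 kcal/mol; this step is among those counted and lies inside that span. As to a further step of the class, the reaction energy at B3LYP-D3(BJ)/def2-TZVP is estimated as the one at B3LYP-D3(BJ)/def2-SVP plus 8.7 kcal/mol, allowing 0.9 kcal/mol, as far as that span reaches from the median; it is the shift's spread that the margin measures: how near either level comes to the true value is another matter. On this step -33.1 kcal/mol plus 8.7 kcal/mol gives -24.4 kcal/mol, which is the value computed at B3LYP-D3(BJ)/def2-TZVP to the tenth; taken over unchanged, the value at B3LYP-D3(BJ)/def2-SVP would lie 8.7 kcal/mol from the one at B3LYP-D3(BJ)/def2-TZVP.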